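`O=c1o[cH:3][cH:1][cH:2][cH:5]1.C1CC1[C:8]#[CH:6]`

What has to happen for C5 to bond to C6 and for C3 to bond to C8, and does any bond have to break?

The step as drawn is `O=c1o[cH:3][cH:1][cH:2][cH:5]1.C1CC1[C:8]#[CH:6]>>O=C1O[C@@H:3]2[CH:1]=[CH:2][C@H:5]1[CH:6]=[C:8]2C1CC1`.

The step drawn here, read from left to right, is a Diels-Alder reaction of a 2-pyrone with an alkyne.

Which molecules meet? On the left stands the pyrone, a six-membered ring made of the ring oxygen, the carbonyl carbon, C3, C1, C2 and C5. C3 is bonded to the ring oxygen, C5 to the carbonyl carbon, and each carries one hydrogen. The partner is a terminal alkyne: C6 carries a hydrogen, C8 a cyclopropyl group.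

Which bonds are new? C5-C6 forms and C3-C8 forms. No bond breaks.

What becomes of the multiple bonds? C1-C3 and C5-C2 each drop to a single bond, C2-C1 rises to a double bond, and the triple bond C6-C8 becomes a double bond.

What stands on the right? A single bicyclic lactone, with C3 and C5 as its bridgeheads. Three bridges of two atoms join them: C1 with C2, C6 with C8, and the ring oxygen with the carbonyl carbon. Both bridgeheads are drawn as stereocentres.

Both levels are run on one set of geometries, from B3LYP-D3(BJ)/def2-SVP; reaction energies are differences between the separate, relaxed molecules of the two sides; the energies are electronic, in the gas phase.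

This step's reaction energy is -36.0 kcal/mol at B3LYP-D3(BJ)/def2-SVP and -29.5 kcal/mol at B3LYP-D3(BJ)/def2-TZVP: the reaction energy shifts by +6.5 kcal/mol.

Among the 389 steps counted for this class, the median shift is +7.0 kcal/mol and eight of ten fall between +6.3 kcal/mol and +8.0 kcal/mol; this step, one of those counted, lies inside that span.

On a further step of the class, the estimate of the reaction energy at B3LYP-D3(BJ)/def2-TZVP is the value at B3LYP-D3(BJ)/def2-SVP plus 7.0 kcal/mol, allowing 1.0 kcal/mol, as far as that span reaches from the median; that margin is on the change of level alone.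

Applied to this step, the rule turns -36.0 kcal/mol into -29.0 kcal/mol (plus 7.0 kcal/mol), where B3LYP-D3(BJ)/def2-TZVP gives -29.5 kcal/mol, a gap of 0.5 kcal/mol, inside the margin. With the geometries unchanged, a better level, ωB97M-V/def2-TZVP, gives this step a reaction energy of -38.5 kcal/mol.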